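The question is which bonds change in the step `Fc1ccccc1[C:7]#[N+:6][S-:5].C[CH:4]=[CH2:2]>>C[C@H:4]1[C:7](c2ccccc2F)=[N:6][S:5][CH2:2]1` and how high its barrier is.

Start with the groups on the reacting atoms. In `Fc1ccccc1[C:7]#[N+:6][S-:5]`, C7 carries a fluorophenyl group, with the fluorine on the ring carbon next to the one bonded to C7. C7 is triply bonded to N6, N6 is singly bonded to S5, and these three atoms form an unbranched chain. N6 bears a formal plus charge and S5, at the end of the chain, a formal minus charge. In propene, `[CH2:2]=[CH:4]C`, C4 bears a methyl group and one hydrogen, while C2 is the methylene end of the double bond.

Now read across the arrow. The two ends of the chain, C7 and S5, each bond to one end of the double bond. C7-C4 forms at the carbon with the methyl group, and S5-C2 forms at the methylene end. C7 and S5 are joined through N6, and C4 and C2 are joined directly, so a ring closes. The product `C[C@@H:4]1[CH2:2][S:5][N:6]=[C:7]1c1ccccc1F` holds a five-membered ring of C4, C7, N6, S5 and C2. C7-N6 drops to a double bond, and C4-C2 drops to a single bond. N6 and S5 stay bonded to each other, and both are neutral as drawn, so the two formal charges are gone. The fluorophenyl group stays on C7 and the methyl group stays on C4, which makes these two substituents neighbours on the ring. C4 now bears four different groups: hydrogen, methyl, C7 and C2. The product is drawn with one configuration at that centre. Both new bonds belong to the same step, and no bond of the fluorophenyl group changes.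

That leaves the height of the saddle point between these two ends.

No structure was relaxed in a solvent: each number there rests on single points at the gas-phase geometries and is set against the gas phase; energies are electronic, at B3LYP-D3(BJ)/def2-SVP, the barrier counted from the complex of the two partners; 0.5 kcal/mol or less counts as about the same.

The calculation gives this cycloaddition a barrier of 13.8 kcal/mol in the gas phase.

In acetonitrile the conductor-like model raises the barrier by 0.6 kcal/mol and SMD raises it by 0.5 kcal/mol: the second counts as about the same as in the gas phase.

In toluene the conductor-like model raises the barrier by 0.3 kcal/mol and SMD raises it by 0.5 kcal/mol: both count as about the same as in the gas phase.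

In the conductor-like model the barrier comes out about the same in acetonitrile and in toluene: 0.3 kcal/mol apart.

The charges are IAO charges.

The labelled atoms are, as drawn, C7, N6 and S5 of the fluorophenyl partner and C4 and C2 of propene: C7-C4 and S5-C2 form, C7-N6 drops to a double bond, and C4-C2 drops to a single bond.

The labelled atoms bear about as much charge, whatever its sign, at the transition state as at the reactant end of the path.

Of every 100 steps computed alike whose labelled atoms bear about as much charge, signs aside, at the transition state, acetonitrile in the conductor-like model lowers the barrier in 48, leaves it about the same in 35 and raises it in 17: this step is one of the 17 with the higher barrier; in SMD acetonitrile leaves this step's barrier about the same.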